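Shown `C1[C@H]([C@@H](CNC1)NC(=O)c1n(C)[c:5]([Cl:1])c(c1)-c1c(Cl)cnn1C)c1ccc(cc1)Cl.c1c[n-:4]cc1>>c1(cc(C(=O)N[C@@H]2CNCC[C@H]2c2ccc(cc2)Cl)n([c:5]1-[n:4]1cccc1)C)-c1n(ncc1Cl)C.[Cl-:1]`, the forecaster thought that the ring would be a poor electrophile because it would be electron rich. The change drawn is an attack of an anionic nucleophile on a halogen-bearing aromatic carbon. The substrate carries its reacting chlorine on a five-membered ring with a methyl group on the ring nitrogen. In the substrate, C5 is bonded to Cl1, to that methylated nitrogen and to the ring carbon that carries the chloropyrazolyl group. The pyrrolide bears its negative charge on N4. In the products, C5 is bonded to N4 and Cl1 is chloride, so C5-N4 forms and C5-Cl1 breaks.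

The forecaster reasoned that the lone pair of the ring nitrogen would push density onto C5. It reasoned that only the carboxamide group would offer real conjugative acceptance, with a small inductive pull from the chloropyrazolyl group. The forecaster judged that a stable addition intermediate would be unlikely, and it pictured one concerted displacement with a single transition state. The pyrrolide should be a weak nucleophile, since its charge would be delocalised over its ring. Attack should also cost it some of that stabilisation. The forecaster argued that the groups on both sides of C5 would hinder the approach of N4. It expected strong binding of the pyrrolide to the amide or piperidine hydrogen, and that binding would have to be largely given up at C5. Chloride should be a good leaving group and the step should be exothermic, but the forecaster judged that this would offset the costs only partly. For the geometry, the forecaster expected considerable stretching of C5-Cl1 on an unactivated ring. It expected C5-N4 to be well developed but still long.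

Barriers start from the partners' complex, in gas-phase free energy (1 atm, 298 K, low modes treated after Grimme), except where stated. Energies and geometries were produced by OrbMol v2, which is a neural network potential. The step comes with a reaction energy of -39.3 kcal/mol, from one end of the path to the other, with the products still together as one complex. The calculation shows a barrier of 18.1 kcal/mol; the blind forecast of 30.0 kcal/mol for the barrier turned out 11.9 kcal/mol too high. The barrier rests on one initial conformer.

GFN2-xTB gave charges and Wiberg bond orders. The saddle point carries a C5-N4 bond order of 0.39 at the saddle point and a C5-Cl1 bond order of 0.91. Now the geometry of the new bond. The product has C5-N4 of length 1.40 Å at the product end. The optimised saddle point shows a C5-N4 separation of 1.97 Å at the saddle; the forecast of 1.85 Å for C5-N4 lay 0.12 Å too short. On the bond to chlorine, the reactant has a C5-Cl1 length of 1.71 Å at the reactant end. The saddle point shows C5-Cl1 at 1.77 Å at the transition state; the forecast of 2.15 Å for C5-Cl1 was 0.38 Å too long. The potential stands in for ωB97M-V with def2-TZVPD. The energy of the saddle point was lowered by three tenths of a kcal/mol, a shift fitted to DFT on steps of this kind.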